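I start with what is drawn. Here is the 4-bromophenyl member: `C[C:2](=[O:8])/[CH:7]=[CH:6]\[O:3][C:5](=O)c1ccc(Br)cc1>>C/[C:2]([O:8][C:5](=O)c1ccc(Br)cc1)=[CH:7]/[CH:6]=[O:3]`. The hydrogen member starts from `CC(=O)/C=C\OC=O`.

C5 is the acyl carbon, with its own carbonyl oxygen. It sits on O3, and O3 sits on C6. C6 is double-bonded to C7. C7 is joined to the ketone carbon C2, which carries O8 and a methyl group. I read the change off the two sides. O8-C5 forms. O3-C5 breaks. C2-C7 rises to a double bond, and C6-O3 rises to a double bond too. O8-C2 drops to a single bond. C7-C6 drops to a single bond as well. The acyl group moves from one oxygen to the other.

Now the one thing that differs. One member has a hydrogen on C5. The other has a 4-bromophenyl group on C5. The varied group stands directly on a reacting atom, the one where a bond forms and a bond breaks.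

What would the structures alone suggest? The forecaster reasoned that a carbon with only hydrogen beside its carbonyl would be the most electrophilic kind of acyl carbon. It argued that nothing there could donate into the carbonyl. The forecaster expected an aryl ring to conjugate with the carbonyl in the reactant. That conjugation would be largely lost as C5 pyramidalized, at a cost in energy. The para bromine might offset part of the donation. The forecaster concluded that the hydrogen member would have the lower barrier. It also guessed a size for the gap between the two barriers.

The level is ωB97M-V/def2-TZVP//B3LYP-D3(BJ)/def2-SVP in the gas phase and the energies are given in electronic energy, unless something else is named; a barrier is counted from the reactant at its lowest located minimum. On the order of the two members: the blind forecast that the hydrogen member would have the lower barrier holds: the barrier in electronic energy above the reactant at its lowest located minimum at ωB97M-V/def2-TZVP//B3LYP-D3(BJ)/def2-SVP in the gas phase for the hydrogen member, 15.9 kcal/mol, is lower than that for the 4-bromophenyl member, 20.4 kcal/mol. The blind forecast of 4.0 kcal/mol for the gap by which the hydrogen member would lie below the other, both barriers taken in electronic energy above the reactant at its lowest located minimum at ωB97M-V/def2-TZVP//B3LYP-D3(BJ)/def2-SVP in the gas phase, came out 0.5 kcal/mol too small, which counts as a hit. I commit to one figure for the effect of the group: the barrier in electronic energy above the reactant at its lowest located minimum at ωB97M-V/def2-TZVP//B3LYP-D3(BJ)/def2-SVP in the gas phase of the 4-bromophenyl member lies 4.5 kcal/mol above that of the hydrogen member.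

Now I look inside each transition state. The bond orders are of Wiberg's kind, in the IAO basis and the charges are IAO charges, at B3LYP-D3(BJ)/def2-SVP. I go to C5, the atom that carries the varied group. There, the charge on C5 at the transition state of the hydrogen member, 0.42 e, is more negative than that at the transition state of the 4-bromophenyl member, 0.53 e. Next I take O8-C5 and O3-C5 in turn, then the oxygens at their ends, then how evenly the two bonds move. The two members are about the same in the mean share of their change in bond order that the two forming and breaking bonds have made, the charge on O8, the charge on O3 and the synchronicity, all at the transition state. I leave that finding as it stands.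

Where on the path does each saddle point sit? The transition state is central in both members. Then the end of the step: the reaction energy in electronic energy between the separate, relaxed molecules of the two sides at ωB97M-V/def2-TZVP//B3LYP-D3(BJ)/def2-SVP in the gas phase for the 4-bromophenyl member, 5.5 kcal/mol, is higher than that for the hydrogen member, 2.7 kcal/mol. I close with the pair of barriers from the geometry step: the barrier in electronic energy above the reactant at its lowest located minimum at B3LYP-D3(BJ)/def2-SVP in the gas phase for the hydrogen member, 14.5 kcal/mol, is lower than that for the 4-bromophenyl member, 19.4 kcal/mol.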